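`C/[CH:4]=[C:9](\[C:6](N)=N\N)[NH2:8]`

C6-C4 has to be made and C6-C9 has to be broken: keep those two bonds in view as you read the reaction, `C/[CH:4]=[C:9](\[C:6](N)=N\N)[NH2:8]>>C[CH:4](/[C:6](N)=N/N)[C-:9]=[NH2+:8]`. Its class: steps of two public data sets, computed anew, in which bonds between the same elements form, break and change their order in the same pattern.

What do you have on the left? Read it as an open chain of four carbons. A methyl group sits on C4, C4 carries one hydrogen, and a double bond joins C4 to C9. C9 has no hydrogen of its own: it bears an amino group through N8, and it is joined by a single bond to C6. And what sits on C6? It has an amino group of its own and a double bond to a nitrogen, and that nitrogen carries a further amino group. The bonds to these groups on C6 are absent from the list of changes, and they stand the same on both sides of the arrow.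

So what has to happen? C6 leaves C9 and becomes attached to C4, taking its groups with it. One bond forms and one breaks, and two others change their order: C9-C4 drops to a single bond, and C9-N8 rises to a double bond. Does any hydrogen change its place? None does. At the saddle point, C4, C6 and C9 form a three-membered ring, and C9-N8 lies outside that ring.

What is new on the right? C4 now bears the methyl group, its hydrogen, C6 and C9. C9 bears only C4 and N8, with a formal negative charge, and N8, with its two hydrogens, bears a formal positive charge.

The geometries come from B3LYP-D3(BJ)/def2-SVP; the barriers, electronic energies in the gas phase, count from the minimum at the reactant end of the path. 0.0 kcal/mol: by so much this step's barrier moves from M06-2X/def2-TZVP, 67.1 kcal/mol, to ωB97M-V/def2-TZVP, 67.1 kcal/mol. The class's own record, 116 steps computed alike: a median move of -0.3 kcal/mol, eight of ten from -1.1 kcal/mol to +0.6 kcal/mol: this step lies inside that span. Between M06-2X/def2-TZVP and ωB97M-V/def2-TZVP the class's median move is small, -0.3 kcal/mol: on a next step of this class computed alike it is the allowance that counts: 0.9 kcal/mol around the barrier at M06-2X/def2-TZVP with the median added, as in eight of ten or more of these steps. For this step too the sum came within the allowance: 66.8 kcal/mol, 0.3 kcal/mol from its barrier at ωB97M-V/def2-TZVP; with nothing added the two barriers lie 0.0 kcal/mol apart; this step is one of the 116 steps counted.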